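Begin with what the forecaster could see: the structures, the bonds that change, the level, the medium and what was asked. What it could not see was any number from the calculation, so keep your eyes on the drawing for now. Here is the step, with labels on the reacting atoms: `C[C:6](=O)[O:1]/[C:2](C)=[CH:8]\[C:9](c1ccccn1)=[O:5]>>C[C:6](=O)[O:5]/[C:9](c1ccccn1)=[CH:8]\[C:2](C)=[O:1]`. The step drawn here, read from left to right, is a 1,5-shift of an acyl group between the two oxygens of an enol ester of a 1,3-dicarbonyl compound.

What can you read off the drawing? The acetyl carbon C6 sits on O1, the enol oxygen on C2. O5 is the ketone oxygen on C9, and C9 also carries the pyridyl ring. C8 links C2 and C9. What has to happen? O5-C6 forms and O1-C6 breaks. C2-O1 rises to a double bond and C9-C8 rises to a double bond, while O5-C9 drops to a single bond and C8-C2 drops to a single bond.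

Now reason the way the forecaster did. The forecaster reasoned that the two ends were electronically alike, each an acetylated enol of a conjugated dicarbonyl. The forecaster concluded that the transition state would be central. It expected the two partial carbon-oxygen bonds to be close in length. It expected O1-C6 to be the shorter of the two, since O5 should be the less nucleophilic partner early on. The forecaster guessed a length for each of them at the transition state.

And the barrier? The forecaster argued that the ester carbon-oxygen bond would break with only partial compensation from the new one. It thought the geometry around a tetrahedral-like C6 would cost energy as well. From these two costs the forecaster inferred its figure for the barrier.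

Now you may open the calculation. What follows is enthalpy at ωB97M-V/def2-TZVP on geometries from B3LYP-D3(BJ)/def2-SVP in the gas phase wherever nothing else is named, with each barrier counted from the minimum at the reactant end of the path. How high is the climb, then? The calculation gives a barrier of 13.8 kcal/mol in enthalpy above the minimum at the reactant end of the path at ωB97M-V/def2-TZVP//B3LYP-D3(BJ)/def2-SVP in the gas phase. The blind forecast of 27.0 kcal/mol for the barrier in enthalpy above the minimum at the reactant end of the path at ωB97M-V/def2-TZVP//B3LYP-D3(BJ)/def2-SVP in the gas phase lies 13.2 kcal/mol over the calculated value.

Turn next to the two partial bonds. The computed path begins with O1-C6 at 1.38 Å at the reactant end of the path and ends with O5-C6 at 1.39 Å at the product end of the path. Between those two ends stands the saddle point, with O5-C6 at 1.74 Å at the transition state. The forecast of 1.98 Å for O5-C6 is 0.24 Å longer than the calculated value. The partner bond appears in the optimised structure with O1-C6 at 1.75 Å. The forecast of 1.93 Å for O1-C6 is 0.18 Å longer than the calculated value. Set the two next to each other: O5-C6 at the transition state, 1.74 Å, and O1-C6, 1.75 Å, are about the same.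

How far has each bond travelled by then? For that question, charges are IAO charges and bond orders are Wiberg bond orders in the IAO basis, at B3LYP-D3(BJ)/def2-SVP. At the saddle point you find an O5-C6 bond order of 0.48 at the transition state and an O1-C6 bond order of 0.47. Along the chain between the two oxygens, the same structure has a C9-C8 bond order of 1.36, a C8-C2 bond order of 1.34 and an O5-C9 bond order of 1.36. Next comes a C2-O1 bond order of 1.41. The path runs in one stage, and along the path O1-C6 and O5-C6 change together. In terms of progress, O5-C6 stands at 49% of its change in bond order at the transition state, and O1-C6 stands at 53% of its change in bond order. The two forming and breaking bonds have made 51% of their change in bond order on average. As for where the saddle point stands on the path, the blind forecast that the transition state would be central holds: the transition state is central.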